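`[RhH:3]<-1(<-[P](C)(C)C)(<-[C-]#[O+])(<-[C-]#[O+])<-[CH:4](COc2ccc(cc2)N2C(N)=NC(N)=NC2(C)C)=[CH2:2]1`

The organic partner is an aryl allyl ether, held side-on on rhodium through its end alkene, C4 and C2. From C4 an oxymethylene arm runs to a benzene ring, and the far end of that ring carries a triazine ring with amino groups and a dimethyl carbon. The step reads `[RhH:3]<-1(<-[P](C)(C)C)(<-[C-]#[O+])(<-[C-]#[O+])<-[CH:4](COc2ccc(cc2)N2C(N)=NC(N)=NC2(C)C)=[CH2:2]1>>[Rh:3]([C@H:4](COc1ccc(N2C(N)=NC(N)=NC2(C)C)cc1)[CH3:2])(<-[C-]#[O+])(<-[P](C)(C)C)<-[C-]#[O+]`. What happens here is a hydride shift from rhodium to the end carbon of a bound alkene. In the starting complex Rh3 holds trimethylphosphine and two carbon monoxide ligands. The source of the geometries and energies is OrbMol v2, which is a neural network potential. By the drawing, C2-H3 forms, and Rh3-H3 and Rh3-C2 break. At the start the alkene lies across the line from Rh3 to H3, so its turn is part of the climb.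

A blind forecast came first, made from the kind of step, the drawing and a short note on the start, with no number to hand. The forecaster reasoned that H3 could not move until the alkene had turned to bring C2 near it, and that this turn would cost part of the electron density the metal returned to the alkene, density the carbonyl ligands already competed for. The forecaster took the electron-rich phosphine to keep the hydride nucleophilic and to help the transfer, and added the rotation penalty to a moderate cost for the migration itself. The aryloxymethyl arm on C4 was judged to crowd the phosphine and carbonyls a little, the nearby ether oxygen to support the metal-carbon bond there, and the distant triazine ring to act as a spectator. For the product, an alkyl with fewer ligands around rhodium, the forecaster weighed the new carbon-hydrogen and metal-carbon bonds against the lost alkene hold and metal-hydride bond, found that they almost cancelled, and allowed a little recovery from a weak contact to the metal, giving a mildly downhill step. At the saddle point the forecaster pictured a tight ring of atoms, with the hydride still largely on the metal, the rhodium-hydrogen bond stretched only a little and the forming bond still long.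

The calculation gives the geometry first. Rh3-H3 is 1.56 Å at the outset and 1.62 Å at the top, and Rh3-C2 is 2.29 Å at the top. C2-H3 goes from 1.60 Å at the top to 1.09 Å at the finish, while C4-C2 passes from 1.40 Å through 1.41 Å at the top to 1.53 Å. At the top Rh3-C4 reads 2.19 Å, and the angle Rh3-H3-C2 is 90° at the top. The angle C4-Rh3-H3 measures 79° at the top. The forecast for the saddle point can now be judged. For C2-H3 in the transition structure the guess stood at 1.75 Å, 0.15 Å too long. For Rh3-H3 at the transition state the guess, 1.62 Å, equals what was computed. One arrangement of the ligands was computed.

OrbMol v2 approximates ωB97M-V/def2-TZVPD; a small network taught at that level on similar steps corrected the electronic energies. These corrected values set the profile. Gas-phase electronic energy is meant, counted from the first minimum. The forward step is a climb of 15.8 kcal/mol to the saddle point. A single initial conformer stands behind the barrier. On the barrier the forecaster gave 12.0 kcal/mol, which is 3.8 kcal/mol too low. The end lies 4.7 kcal/mol below the start, which leaves a barrier of 20.5 kcal/mol for the way back. For the end minus the start the guess came to -3.0 kcal/mol, 1.7 kcal/mol too high. Zero-point energy is missing from the electronic energies, while a hydrogen moves in this step. The other steps of the cycle were not computed.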